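`N[c:6]1[c:4](O)[cH:1][nH][c:7]1O`

The bonds that have to be made and broken lie among C1, C4, C6 and C7 in `N[c:6]1[c:4](O)[cH:1][nH][c:7]1O>>N[C:6]1=[C:4](O)[CH:1]2N[C:7]12O`. The class of this step gathers steps that start from one molecule, drawn from two public data sets and recomputed alike, in each of which, as here, a carbon-carbon bond forms, an aromatic carbon-carbon bond becomes a double bond, two aromatic carbon-carbon bonds become single bonds and two aromatic carbon-nitrogen bonds become single bonds. In the steps of one class the same bonds change and the same ones share an atom; the members have at most 9 non-hydrogen atoms. The drawing asks for one new bond, C7-C1, between the two ring carbons that flank the ring nitrogen, and no bond breaks. The starting material is one molecule, a five-membered aromatic ring of four carbons and one nitrogen, and that nitrogen carries a hydrogen. Going round from the nitrogen, C1 carries a hydrogen, C4 a hydroxyl group, C6 an amino group, and C7 a second hydroxyl group and the bond back to the nitrogen. Three ring bonds change their order as drawn: C7-C6 drops to a single bond, C4-C1 drops to a single bond and C4-C6 rises to a double bond. The product is a bicycle: a three-membered ring of C1, C7 and the nitrogen shares the new C7-C1 bond with a four-membered ring of C1, C4, C6 and C7. C7 and C1 are the two fusion atoms, C7 bearing the hydroxyl group and C1 the hydrogen, while the amino group on C6 and the hydroxyl group on C4 stand on the double bond. Counted from the minimum at the reactant end of the path: electronic energies, gas phase, geometries from B3LYP-D3(BJ)/def2-SVP throughout. The barrier of this step: 86.8 kcal/mol at B3LYP-D3(BJ)/def2-SVP; 82.8 kcal/mol at ωB97M-V/def2-TZVP; the move, -4.0 kcal/mol. The 60 steps of its class computed alike show -2.7 kcal/mol in the median for that change, eight of ten between -3.5 kcal/mol and -1.8 kcal/mol: this step lies under the lower end of that span. Add the class's median to a barrier at B3LYP-D3(BJ)/def2-SVP: in eight of ten or more of these steps the sum lay within 0.9 kcal/mol of the barrier at ωB97M-V/def2-TZVP; on a next step of the class allow for as much. This step's own barriers, 86.8 kcal/mol at B3LYP-D3(BJ)/def2-SVP and 82.8 kcal/mol at ωB97M-V/def2-TZVP, differ by 4.0 kcal/mol; with the median added the sum reads 84.1 kcal/mol and misses by 1.3 kcal/mol: outside the allowance. This step belongs to the 60 steps counted.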